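Look first at what sits on the atoms that will react. In `[CH:8]#[N+:3][NH-:6]` the carbon C8 carries one hydrogen, the middle nitrogen N3 carries the formal plus charge, and the end nitrogen N6 carries one hydrogen and the formal minus charge. In `Fc1cc(F)cc(C[C:5]#[CH:1])c1` the end carbon C1 of the triple bond carries a hydrogen, and its neighbour C5 carries a methylene joined to a benzene ring with two fluorines. The step as drawn is `[CH:8]#[N+:3][NH-:6].Fc1cc(F)cc(C[C:5]#[CH:1])c1>>Fc1cc(F)cc(C[c:5]2[nH:6][n:3][cH:8][cH:1]2)c1`. The step drawn here, read from left to right, is a 1,3-dipolar cycloaddition of a nitrile imine to an alkyne. Two bonds form, C8-C1 and N6-C5. The product `Fc1cc(F)cc(C[c:5]2[cH:1][cH:8][n:3][nH:6]2)c1` holds a ring of five atoms. C5 keeps the methylene and its ring, and N6 keeps its hydrogen.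

The forecaster reasoned that a dipole this small and reactive would need little bending to meet a simple alkyne. It thought that the match in polarity should ease the climb a little. The forecaster concluded that the electronic barrier should be low. The forecaster argued that two pi bonds would be traded for two sigma bonds. It expected the charge-separated dipole to be used up and an aromatic ring to form. The forecaster concluded that the step should be strongly exothermic.

Now for the numbers. Unless something else is named, an energy here is an electronic energy at ωB97M-V/def2-TZVP on geometries from B3LYP-D3(BJ)/def2-SVP in the gas phase and a barrier is counted from the separated molecules. The calculation gives a 7.6 kcal/mol barrier above the separated molecules, in electronic energy at ωB97M-V/def2-TZVP//B3LYP-D3(BJ)/def2-SVP in the gas phase. The blind forecast of 9.0 kcal/mol for the barrier in electronic energy above the separated molecules at ωB97M-V/def2-TZVP//B3LYP-D3(BJ)/def2-SVP in the gas phase was 1.4 kcal/mol too high, which counts as a hit.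

The same saddle point can be quoted in other kinds of energy. With zero-point energy the figure is an 8.8 kcal/mol barrier above the separated molecules, in electronic energy with zero-point energy at ωB97M-V/def2-TZVP//B3LYP-D3(BJ)/def2-SVP in the gas phase. At B3LYP-D3(BJ)/def2-SVP in the gas phase, electronic energy with zero-point energy in place of electronic energy raises the barrier, counted from the separated molecules, by 1.2 kcal/mol.

The enthalpy of activation is the heat content of the saddle point minus that of the separated molecules. This route gives an 8.2 kcal/mol barrier above the separated molecules, in enthalpy at ωB97M-V/def2-TZVP//B3LYP-D3(BJ)/def2-SVP in the gas phase. At B3LYP-D3(BJ)/def2-SVP in the gas phase, enthalpy in place of electronic energy moves the barrier, counted from the separated molecules, by 0.6 kcal/mol: the two values count as about the same.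

Free energy comes next, at a 20.3 kcal/mol barrier above the separated molecules, in free energy (harmonic, 1 atm) at ωB97M-V/def2-TZVP//B3LYP-D3(BJ)/def2-SVP in the gas phase. At B3LYP-D3(BJ)/def2-SVP in the gas phase, free energy (harmonic, 1 atm) in place of electronic energy raises the barrier, counted from the separated molecules, by 12.7 kcal/mol. Treating the low modes after Grimme brings a 20.9 kcal/mol barrier above the separated molecules, in free energy (low modes after Grimme, 1 atm) at ωB97M-V/def2-TZVP//B3LYP-D3(BJ)/def2-SVP in the gas phase. With the standard state changed, the calculation has an 18.4 kcal/mol barrier above the separated molecules, in free energy (harmonic, 1 M) at ωB97M-V/def2-TZVP//B3LYP-D3(BJ)/def2-SVP in the gas phase. The low-mode treatment on that same standard state gives a 19.0 kcal/mol barrier above the separated molecules, in free energy (low modes after Grimme, 1 M) at ωB97M-V/def2-TZVP//B3LYP-D3(BJ)/def2-SVP in the gas phase.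

The level of theory is the last thing to vary. Level after level on the same structures (the saddle point and the minima on both sides, from B3LYP-D3(BJ)/def2-SVP), the barrier in electronic energy above the separated molecules in the gas phase reads 4.3 kcal/mol at B3LYP-D3(BJ)/def2-SVP, 5.7 kcal/mol at M06-2X/6-31G(d), 7.7 kcal/mol at ωB97X-D/6-311+G(d,p), 9.5 kcal/mol at ωB97X-D/def2-TZVP and 7.6 kcal/mol at ωB97M-V/def2-TZVP. Each of these can be set against the level that made the geometries. Going through them, in electronic energy in the gas phase, the change from B3LYP-D3(BJ)/def2-SVP to M06-2X/6-31G(d)//B3LYP-D3(BJ)/def2-SVP raises the barrier, counted from the separated molecules, by 1.4 kcal/mol. Next, in electronic energy in the gas phase, the change from B3LYP-D3(BJ)/def2-SVP to ωB97X-D/6-311+G(d,p)//B3LYP-D3(BJ)/def2-SVP raises the barrier, counted from the separated molecules, by 3.4 kcal/mol. Then, in electronic energy in the gas phase, the change from B3LYP-D3(BJ)/def2-SVP to ωB97X-D/def2-TZVP//B3LYP-D3(BJ)/def2-SVP raises the barrier, counted from the separated molecules, by 5.2 kcal/mol.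

That leaves the place where the step leads. The path closes with a reaction energy of -107.4 kcal/mol between the minima at the two ends of the path, in electronic energy at ωB97M-V/def2-TZVP//B3LYP-D3(BJ)/def2-SVP in the gas phase. The same ends carry a reaction energy of -104.9 kcal/mol between the minima at the two ends of the path, in electronic energy at B3LYP-D3(BJ)/def2-SVP in the gas phase. The two sides have a reaction energy of -111.8 kcal/mol between the separate, relaxed molecules of the two sides, in electronic energy at ωB97M-V/def2-TZVP//B3LYP-D3(BJ)/def2-SVP in the gas phase. The blind forecast of -80.0 kcal/mol for the reaction energy in electronic energy between the separate, relaxed molecules of the two sides at ωB97M-V/def2-TZVP//B3LYP-D3(BJ)/def2-SVP in the gas phase was 31.8 kcal/mol too high.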